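`CC(=O)O[C:7]1=[CH:1][C@:2](C)([C:6](C)=O)[CH:9]=[CH:8]1`

I start with what is drawn. C2 carries a methyl group and an acetyl group, and C6 is the carbonyl carbon of that acetyl group. C2 has no hydrogen. Its ring neighbours are C1 and C9. C1 is double-bonded to C7, and the ester group sits on C7 through its oxygen. C9 is double-bonded to C8. The ring has five carbons. Here is the step: `CC(=O)O[C:7]1=[CH:1][C@:2](C)([C:6](C)=O)[CH:9]=[CH:8]1>>CC(=O)O[C:7]1=[CH:8][C@@H:9]([C:6](C)=O)[C:2](C)=[CH:1]1`.

I read the changes off the drawing. C6-C9 forms. C6-C2 breaks. C7-C1 drops to a single bond and C2-C1 rises to a double bond. C9-C8 drops to a single bond and C8-C7 rises to a double bond. I am sure of that much.

The step drawn here, read from left to right, is a [1,5]-sigmatropic shift of an acyl group around a cyclopentadiene ring.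

Now I set down what a forecaster reasoned from these structures. The forecaster pictured C6 partly bonded to C2 and C9 at once. The forecaster reasoned that an acyl group would migrate well, since its carbonyl carbon could accept electron density from the ring. It reasoned that the ester oxygen on C7 should help lower the barrier. It thought the bridged geometry would cost energy all the same. It guessed a number for the barrier from these points. The forecaster reasoned that the reaction would run downhill, so it expected the transition state near the middle of the path. It argued that C6-C2 would change before C6-C9. It expected both changes to belong to one motion through a single stage.

Now I follow the path. Barriers are counted from the minimum at the reactant end of the path; unless something else is named they are given in electronic energy, in the gas phase, at B3LYP-D3(BJ)/def2-SVP. The bond orders are of Wiberg's kind, in the IAO basis.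

I watch C6 and its two partners, C2 and C9. At 3% of the stretch of the path in which the bonds change the electronic energy at B3LYP-D3(BJ)/def2-SVP in the gas phase is 5.4 kcal/mol above the minimum at the reactant end of the path, with C6-C9 at 2.28 Å (bond order 0.06), C6-C2 at 1.59 Å (0.85).

How high is the climb? The calculation finds a barrier in electronic energy above the minimum at the reactant end of the path at ωB97M-V/def2-TZVP//B3LYP-D3(BJ)/def2-SVP in the gas phase that comes to 26.4 kcal/mol. Beside it stands a barrier in electronic energy above the minimum at the reactant end of the path at B3LYP-D3(BJ)/def2-SVP in the gas phase that comes to 22.6 kcal/mol. The blind forecast of 28.0 kcal/mol for the barrier in electronic energy above the minimum at the reactant end of the path at B3LYP-D3(BJ)/def2-SVP in the gas phase lies 5.4 kcal/mol over the calculated value.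

Where does the transition state lie? The transition state lies at 46% of the stretch of the path in which the bonds change. The blind forecast that the transition state would be central holds: judged by how far the bond changes have come at the transition state, 50% on average (under 40% early, over 60% late), the transition state is central; the per cent of the stretch says where it lies on the way, which is another measure.

Do the two bonds change together or one after the other? The blind forecast that C6-C2 would change before C6-C9 along the path has the numbers leaning in its favour: they put C6-C2 ahead, though not by enough on every measure for a firm call. C6-C2 is half changed at 41% of the stretch of the path in which the bonds change, and C6-C9 is half changed at 51% of that stretch. The blind forecast that the path would run in one stage holds: along the path the bonds change in one stage.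

I return to C6-C9 and C6-C2. At 97% of the stretch of the path in which the bonds change the electronic energy at B3LYP-D3(BJ)/def2-SVP in the gas phase is 3.8 kcal/mol above the minimum at the reactant end of the path, with C6-C9 at 1.57 Å (bond order 0.87), C6-C2 at 2.35 Å (0.05).

The point at 97% of that stretch is not the path's end: its energy stands 6.0 kcal/mol above the minimum at the product end of the path. The calculation gives a reaction energy in electronic energy between the minima at the two ends of the path at B3LYP-D3(BJ)/def2-SVP in the gas phase that comes to -2.2 kcal/mol.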